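`c1ccc([N-:7][N+:1]#[CH:8])cc1.OC[C:9]#[CH:3]>>OC[c:9]1[n:7](-c2ccccc2)[n:1][cH:8][cH:3]1`

`c1ccc([N-:7][N+:1]#[CH:8])cc1.C[C:9]#[CH:3]>>C[c:9]1[n:7](-c2ccccc2)[n:1][cH:8][cH:3]1`

Read from left to right, both reactions drawn here are of one class: each is a 1,3-dipolar cycloaddition of a nitrile imine to an alkyne.

Both the hydroxymethyl member and the methyl member start from the same nitrile imine: a chain of N7, N1 and C8, with a phenyl ring and a formal negative charge on N7, a formal positive charge on N1, a triple bond from N1 to C8, and a hydrogen on C8. Its partner in each case is a terminal alkyne whose triple bond joins C3, which carries a hydrogen, to C9, which carries the substituent. Two new bonds form, C8-C3 and N7-C9, and no bond breaks. C8-N1 and C3-C9, both drawn as triple bonds in the reactants, remain as ring bonds of the product. The atoms C9, N7, N1, C8 and C3 make up a five-membered ring, a pyrazole, in each product. The one change lies on C9. In the hydroxymethyl member the alkyne is propargyl alcohol, and C9 bears a methylene group that ends in a hydroxyl group; in the methyl member the alkyne is propyne, and C9 bears a methyl group. The varied group sits directly on an atom of a new bond, N7-C9, and in the product it stands beside the nitrogen that bears the phenyl ring.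

A barrier means, for both members, the height above the separated molecules; both levels use one set of geometries, optimised at B3LYP-D3(BJ)/def2-SVP; all barriers here are electronic energies in the gas phase; two barriers that lie 1.0 kcal/mol or less apart count as too close to call. At M06-2X/def2-TZVP, the hydroxymethyl member has a barrier of 5.3 kcal/mol and the methyl member one of 9.9 kcal/mol: the hydroxymethyl member has the lower barrier, by 4.6 kcal/mol. The hydroxymethyl member's barrier stands at 4.2 kcal/mol and the methyl member's at 8.7 kcal/mol at ωB97M-V/def2-TZVP: the two lie 4.5 kcal/mol apart, and the hydroxymethyl member has the lower barrier. From M06-2X/def2-TZVP to ωB97M-V/def2-TZVP the hydroxymethyl member's barrier moves by -1.1 kcal/mol and the methyl member's by -1.2 kcal/mol; with its sign, as the methyl member's barrier less the hydroxymethyl member's, the gap reads +4.6 kcal/mol and then +4.5 kcal/mol: a move of 0.1 kcal/mol. With 171 pairs of 185 reactions of this class counted, a barrier's move has a median size of 1.5 kcal/mol, a gap's move one of 0.2 kcal/mol, and eight of ten gaps move by no more than 0.5 kcal/mol; of the 95 pairs with a called gap at M06-2X/def2-TZVP the order is the same at ωB97M-V/def2-TZVP for 88, the other way round for none and too close to call for 7; the class's count takes in this pair too. Turning to a further pair of the class, the gap at ωB97M-V/def2-TZVP is usually found within 0.5 kcal/mol of the gap at M06-2X/def2-TZVP; against a gap's 0.2 kcal/mol, a barrier's own median move is 1.5 kcal/mol: twice as much or more; the 0.5 kcal/mol comes from the spread of the gaps' moves and says nothing of the error of either level. Here the gap moves by 0.1 kcal/mol, which is within the allowance of 0.5 kcal/mol; the order of the two holds, with the hydroxymethyl member the lower at M06-2X/def2-TZVP as at ωB97M-V/def2-TZVP.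

How often such an estimate holds was counted on some computed cases of the class; for further cases it may hold less often.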